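Question: which bonds change in this step, and what does the calculation say about its barrier?

In `Cc1ccc(/[N:4]=[CH:2]/[C:9](C)=[N+:7]=[N-:5])cc1>>Cc1ccc(-[n:4]2[cH:2][c:9](C)[n:7][n:5]2)cc1`, a para-tolyl group sits on N4 and a methyl group on C9, and C2, between them, bears one hydrogen. The step drawn here, read from left to right, is a ring closure of an alpha-diazoimine to a 1,2,3-triazole.

The reactant holds an open chain of five atoms in the order N4, C2, C9, N7, N5. N4 is the imine nitrogen, double-bonded to C2, and C2 is joined by a single bond to C9. C9 is the diazo carbon, with a double bond to N7, and N7 has a double bond to the terminal N5. N7 bears a formal positive charge and N5 a formal negative charge. The bond that forms, N4-N5, joins the two ends of this chain. In a Kekulé drawing of the product, N4-C2 and C9-N7 drop to single bonds and C2-C9 rises to a double bond. The product is a five-membered ring of three nitrogens and two carbons, free of formal charges. N5, the former terminal atom, now has two ring neighbours, N4 and N7, and N4 has three neighbours: C2, N5 and a carbon of the para-tolyl group.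

Measured from the minimum at the reactant end of the path, the two barriers share one level, B3LYP-D3(BJ)/def2-SVP, which also gave geometries and harmonic frequencies; the gas counts as ideal, 1 atm, 298.15 K; in this class one molecule passes through the saddle point. To reach a free energy of activation the electronic barrier is corrected for zero-point energy, for thermal enthalpy and, through minus the temperature times its change, for entropy. In free energy the barrier of this step reads 6.1 kcal/mol, in electronic energy 6.6 kcal/mol: they differ by the correction, -0.5 kcal/mol. The class is counted over 38 steps: their median correction is +0.8 kcal/mol, and four in five of them fall between +0.2 kcal/mol and +1.1 kcal/mol; the step told here lies under that range. An estimate for a further step of the class: its electronic barrier and 0.8 kcal/mol on top, give or take 0.6 kcal/mol; at least four counted steps in five bear that out. For this step the sum is 7.4 kcal/mol, the computed barrier 6.1 kcal/mol: a gap of 1.3 kcal/mol, outside the margin.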